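Groups on the reacting atoms first, read off the drawing: `CC(=O)[CH:6]=[N+:4]=[N-:3].C[C:2](C)=[N:8]C(F)(F)F>>CC(=O)[C@@H:6]1[N:4]=[N:3][N:8](C(F)(F)F)[C:2]1(C)C`. As drawn, from left to right, this step is a 1,3-dipolar cycloaddition of a diazo compound to an imine. In the diazo compound, C6 carries one hydrogen and an acetyl group, and the chain runs from C6 through N4, with a formal plus charge, to the terminal N3, with a formal minus charge. In the imine, C2 carries two methyl groups and is doubly bonded to N8, and N8 carries a trifluoromethyl group. Two bonds form: C6-C2 joins the diazo carbon to the imine carbon, and N3-N8 joins the terminal nitrogen to the imine nitrogen. C6-N4 drops to a single bond, and C2-N8 drops to a single bond. The product has no formal charges on N4 and N3. It is a five-membered ring of C6, N4, N3, N8 and C2, with N4 doubly bonded to N3. The acetyl group and the two methyl groups stand on neighbouring ring atoms, as do the two methyl groups and the trifluoromethyl group. C6 is a stereocentre in the product, drawn with one configuration. Each barrier stands above the separated molecules; no structure was relaxed in a solvent model: each such model acts on the gas-phase geometries as they are; one level serves throughout, B3LYP-D3(BJ)/def2-SVP, and the energies are electronic. This step has a barrier of 19.3 kcal/mol in a conductor-like polarizable continuum model of acetonitrile and one of 18.5 kcal/mol in the SMD (solvation model based on density) continuum model of acetonitrile; that makes a shift of -0.8 kcal/mol. Looking at all 65 counted steps of this class, eight of ten shifts lie from -1.5 kcal/mol to -0.4 kcal/mol, around a median of -0.9 kcal/mol; this step is one of the counted; it lies within that span. With a further step of the class in view, the class's rule gives that step's barrier in the SMD model of acetonitrile as the one in the conductor-like model of acetonitrile less 0.9 kcal/mol; the margin that goes with the estimate is 0.6 kcal/mol, the span's greatest distance from the median; the margin tells how well the one model's barrier can stand in for the other's, nothing on either model's accuracy; with 0.6 kcal/mol of margin on 0.9 kcal/mol, eight cases of ten share the sign of the shift, while its size runs from -1.5 kcal/mol to -0.4 kcal/mol. This step's barrier by the rule is 19.3 kcal/mol less 0.9 kcal/mol, which is 18.4 kcal/mol, and the calculation in the SMD model of acetonitrile has 18.5 kcal/mol, and that leaves 0.1 kcal/mol, inside the margin; had nothing been taken off, 0.8 kcal/mol would lie between the two.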